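Starting from `COCC1=C[C@](C)(C(=O)OC)C=C1`, to which neighbouring ring carbon does the ester group shift, and what barrier does each path have?

The labelled reactant is `COC[C:6]1=[CH:4][C@:8](C)([C:1](=O)OC)[CH:2]=[CH:5]1`. It is a ring of five carbons with two ring double bonds. C8 is the saturated ring carbon, and it bears a methyl group and the ester group, whose carbonyl carbon is C1. The ring neighbours of C8 are C4 and C2, and each of these bears one hydrogen. The double bond from C4 leads to C6, which bears the methoxymethyl group. The double bond from C2 leads to C5, which bears one hydrogen. C5 and C6 are joined by a single bond, and this closes the ring.

The ester group has two places to go. One path, the shift to the remote carbon, runs `COC[C:6]1=[CH:4][C@:8](C)([C:1](=O)OC)[CH:2]=[CH:5]1>>COC[C:6]1=[CH:5][C@@H:2]([C:1](=O)OC)[C:8](C)=[CH:4]1`. Here C1-C2 forms and C1-C8 breaks. The other path, the shift towards the group, runs `COC[C:6]1=[CH:4][C@:8](C)([C:1](=O)OC)[CH:2]=[CH:5]1>>COC[C:6]1=[CH:5][CH:2]=[C:8](C)[C@H:4]1[C:1](=O)OC`. Here C1-C4 forms and C1-C8 breaks. On both paths, C6-C4 and C2-C5 drop to single bonds and C5-C6 rises to a double bond. The paths part at C8: C8-C4 rises to a double bond on the shift to the remote carbon, and C8-C2 rises to a double bond on the shift towards the group. The methyl group stays on C8 and the methoxymethyl group stays on C6 throughout. The ester group ends up on C2, beside C5 with its hydrogen, or on C4, beside C6 with its side chain.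

The forecaster thought that the electronic demands of the two shifts would be nearly equal. The forecaster reasoned that the ester group arriving at C4 would press against the side chain on C6. It reasoned that the hydrogen on C5 would leave the forming bond at C2 free of such contact. The forecaster expected that the shift to the remote carbon would have the lower barrier.

Unless something else is named, an energy here is an electronic energy at ωB97M-V/def2-TZVP on geometries from B3LYP-D3(BJ)/def2-SVP in the gas phase, and a barrier is counted from the reactant at its lowest located minimum. The blind forecast that the shift to the remote carbon path would have the lower barrier does not hold: the barrier in electronic energy above the reactant at its lowest located minimum at ωB97M-V/def2-TZVP//B3LYP-D3(BJ)/def2-SVP in the gas phase on the shift towards the group path, 30.5 kcal/mol, and that on the shift to the remote carbon path, 30.1 kcal/mol, are about the same.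

Now the size of the gap between the two paths. The barrier in electronic energy above the reactant at its lowest located minimum at ωB97M-V/def2-TZVP//B3LYP-D3(BJ)/def2-SVP in the gas phase of the shift to the remote carbon path and that of the shift towards the group path lie 0.4 kcal/mol apart, which counts as about the same. The shift to the remote carbon path and the shift towards the group path lie too close to name a winner.

What do the two transition states look like? At each of them, C1 stands between C8 and the receiving ring carbon. The charges are IAO charges and the bond orders are of Wiberg's kind, in the IAO basis, at B3LYP-D3(BJ)/def2-SVP. Along the reaction coordinate, the transition state is central in both paths.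

Next comes the balance between the bond that C1 gives up and the bond that it takes on. At the transition state of the shift to the remote carbon path, C1-C8 and C1-C2 are about equally far along, and at the transition state of the shift towards the group path, C1-C8 and C1-C4 are about equally far along.

Setting the two saddle points side by side, the two paths are about the same in the mean share of their change in bond order that the two forming and breaking bonds have made, the charge on C1, the charge on C8 and the synchronicity, all at the transition state.

The atoms that differ between the paths are the receiving carbons. The calculation places a charge of -0.15 e on C2 at the transition state of the shift to the remote carbon path, and beside it stands a charge of -0.16 e on C4 at the transition state of the shift towards the group path.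

The paths end at two distinct products, `COCC1=C[C@@H](C(=O)OC)C(C)=C1` and `COCC1=CC=C(C)[C@H]1C(=O)OC`. Each of them has a new saturated ring carbon that bears hydrogen and the ester group. For the step as a whole, the reaction energy in electronic energy between the separate, relaxed molecules of the two sides at ωB97M-V/def2-TZVP//B3LYP-D3(BJ)/def2-SVP in the gas phase on the shift towards the group path, -4.7 kcal/mol, and that on the shift to the remote carbon path, -3.9 kcal/mol, are about the same.

One further view of the barriers comes from the method that supplied the geometries: the barrier in electronic energy above the reactant at its lowest located minimum at B3LYP-D3(BJ)/def2-SVP in the gas phase on the shift towards the group path, 27.7 kcal/mol, and that on the shift to the remote carbon path, 27.6 kcal/mol, are about the same.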